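`C=[C:8]([CH:6]=O)[C:4](=O)[NH:11]O>>C=[C:8]=[C:4]=O.O=[CH:6][NH:11]O` is the first reaction, and `CO[CH2:12][CH2:10][NH:14][CH:13]=[O:3]>>CO[CH:12]=[CH2:10].[H]/[N:14]=[CH:13]/[OH:3]` is the second reaction. Each starts from one small open-chain amide and ends with two separate molecules, and the drawings show nothing else going in.

What goes into the first reaction is `C=[C:8]([CH:6]=O)[C:4](=O)[NH:11]O`. Its centre is C8, an alkene carbon joined to a terminal methylene group by a double bond. C8 also holds two carbonyl groups. One is the aldehyde carbon C6 with its hydrogen and its oxygen. The other is C4, the carbonyl carbon of an amide whose nitrogen, N11, bears one hydrogen and one hydroxyl group; this end of the molecule is a hydroxamic acid. C8-C6 breaks and N11-C4 breaks, two single bonds in all. N11-C6 forms, the one new bond. In effect the formyl group and the hydroxylamine nitrogen leave the carbon skeleton joined to each other. Every hydrogen stays on the atom that held it at the start. The atoms involved are C6, C8, C4 and N11, and at the saddle point the reacting atoms form a ring of four atoms. C4-C8, drawn single in the starting material, rises to a double bond. The skeleton that remains is `C=[C:8]=[C:4]=O`, three carbons and one oxygen in a row of cumulated double bonds, a ketene with a methylene group on its end. The other product is `O=[CH:6][NH:11]O`, a formamide whose nitrogen bears a hydroxyl group and a hydrogen.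

All barriers here stand at ωB97M-V/def2-TZVP on geometries from B3LYP-D3(BJ)/def2-SVP in the gas phase; each barrier is counted from the minimum at the reactant end of the path. Zero-point and thermal terms come from a frequency calculation at B3LYP-D3(BJ)/def2-SVP, at 298.15 K. For the first reaction, in kcal/mol: 66.5 in electronic energy, 64.1 with zero-point energy, 64.1 as an enthalpy, 63.8 as a free energy (harmonic, 1 atm), 63.9 as a free energy (low modes after Grimme, 1 M).

The second reaction takes in `CO[CH2:12][CH2:10][NH:14][CH:13]=[O:3]`. It is a formamide too: N14 carries the formyl carbon C13, one hydrogen, and a two-carbon chain. C10 is the methylene group next to nitrogen. C12 is the next carbon along, and it holds a methoxy group and two hydrogens, one of them named H12. The formyl oxygen O3 is the far end of the chain of atoms that runs from H12 through C12, C10, N14 and C13. O3-H12 forms, C12-H12 breaks and C10-N14 breaks. At the saddle point the reacting atoms form a ring of six atoms: H12, C12, C10, N14, C13 and O3. The other bonds of the ring shift by one place. C12-C10 rises to a double bond, N14-C13 rises to a double bond, and C13-O3 drops to a single bond. It is an elimination within one molecule: the amide oxygen collects a hydrogen from the carbon two atoms away from nitrogen, and the nitrogen departs from the chain. What comes out is `CO[CH:12]=[CH2:10]`, methyl vinyl ether, and `[H]/[N:14]=[CH:13]/[OH:3]`, the imidic acid form of formamide, with a hydroxyl group on carbon where the carbonyl oxygen was and a carbon-nitrogen double bond.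

For the second reaction, in kcal/mol: 67.4 in electronic energy, 62.6 with zero-point energy, 62.4 as an enthalpy, 63.6 as a free energy (harmonic, 1 atm), 63.1 as a free energy (low modes after Grimme, 1 M). From 1 atm to 1 M neither free-energy barrier moves: in each reaction one species becomes one saddle point. Apart from the standard state, the last step moves the first reaction's barrier by +0.1 and the second's by -0.5 kcal/mol: the low modes' treatment after Grimme.

Side by side, one or more of the bonds that form or break in the second reaction end at a hydrogen atom, in the first reaction none does; both start from one molecule and end as more than one. The drawings show other points of likeness and of contrast. Each starting material is an amide with one hydrogen on nitrogen, each gives up a bond from that nitrogen to carbon, and each delivers a one-carbon fragment joined to nitrogen beside an unsaturated partner. In the first reaction the nitrogen trades one carbonyl carbon for another and a carbon-carbon bond is given up; the ring of changing bonds has four members, all of them carbon or nitrogen. In the second reaction the nitrogen keeps its formyl carbon, every carbon-carbon bond survives, and the ring has six members with a hydrogen and an oxygen among them. The hydroxamic acid of the first reaction has five bonds to hydrogen: two on the methylene group, one on the aldehyde carbon, one on nitrogen and one on the hydroxyl oxygen. The formamide of the second reaction has nine: three on the methoxy carbon, two on each carbon of the chain, one on nitrogen and one on the formyl carbon.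

With the formyl shift on one side and the hydrogen shift on the other, adding zero-point energy moves the second reaction's barrier by -4.8 and the first reaction's by -2.4 kcal/mol: the second reaction's step is the lower by 2.4 kcal/mol. Hydrogen counts in hand, above 2,500 cm-1 the first reaction has five modes in the reactant and five at the saddle point, the second nine and eight; in both the first count equals the number of bonds to hydrogen atoms. C12-H12 is the bond to hydrogen that breaks in the second reaction, and of the two zero-point steps the modes above 2,500 cm-1 give -0.5 in the first reaction and -3.9 kcal/mol in the second, 3.4 kcal/mol apart, the lower in the second reaction; all other modes together give -1.9 in the first and -0.9 kcal/mol in the second. Across pairs built like these two, the zero-point step is the lower where a hydrogen is among the atoms whose bonds form or break, as in 78 of 100 pairs of this kind. The modes above 2,500 cm-1 are the stretches of the bonds to hydrogen; in the second reaction the one such bond that breaks has no stretch of that kind at the saddle point: it has become the motion over the barrier, which carries no zero-point energy: so the second reaction's barrier with zero-point energy falls. Placed among its own relatives, the first reaction's zero-point step, -2.4 kcal/mol, lies between the first and the last tenth of the 2,894 reactions from one molecule with no hydrogen among the atoms whose bonds form or break, whose changing bonds close a ring of four: median -1.9, first and last tenth -3.3 and -0.8 kcal/mol. H12 travels from C12 to O3, and among the 345 reactions from one molecule, where a hydrogen goes from carbon to oxygen, the zero-point step has a median of -4.1 and its first and last tenth at -5.2 and -2.9 kcal/mol: the second reaction's, -4.8 kcal/mol, lies between these two tenths. Returning to the two fragmentations whole, the two barriers lie within 1.0 kcal/mol of each other at both ends of the series, in electronic energy and in free energy (low modes after Grimme, 1 M).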